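The case under discussion is `C1CC12[CH:3]=[CH:4][CH:1]=[CH:9]2.c1coc(C[CH:8]=[O:6])c1>>c1coc(C[C@@H:8]2[C@H:3]3C4(CC4)[C@H:9]([CH:1]=[CH:4]3)[O:6]2)c1`. In the first molecule a three-membered ring shares a spiro carbon with a five-membered ring. That spiro carbon is bonded to both C3 and C9, the two ends of the diene, and each of these ends bears one hydrogen. In the second molecule the aldehyde carbon C8 bears one hydrogen and a methylene group, which links it to a furan ring; O6 is the aldehyde oxygen. As drawn, from left to right, this step is a hetero-Diels-Alder reaction of a diene with a heterodienophile.

Two bonds form, C3-C8 and C9-O6. C8-O6 drops to a single bond, C3-C4 and C1-C9 drop to single bonds, and C4-C1 rises to a double bond. At the saddle point the reacting atoms form a ring of six atoms, and the transition state is endo. This saddle point and the minima on both sides were optimised at B3LYP-D3(BJ)/def2-SVP in the gas phase; every other level is a single point on these geometries. What barrier and what reaction energy does each level give, and how far does each barrier stand from the one at the level of the geometry?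

Unless something else is named, an energy here is an electronic energy at B3LYP-D3(BJ)/def2-SVP in the gas phase and a barrier is counted from the separated molecules. The calculation gives a barrier that comes to 16.7 kcal/mol in electronic energy above the separated molecules at B3LYP-D3(BJ)/def2-SVP in the gas phase, with a reaction energy of -7.2 kcal/mol in electronic energy between the separate, relaxed molecules of the two sides at B3LYP-D3(BJ)/def2-SVP in the gas phase.

The first single point keeps the functional of the geometry and changes the basis set. It yields a barrier that comes to 20.4 kcal/mol in electronic energy above the separated molecules at B3LYP-D3(BJ)/def2-TZVP//B3LYP-D3(BJ)/def2-SVP in the gas phase, with a reaction energy of -1.0 kcal/mol in electronic energy between the separate, relaxed molecules of the two sides at B3LYP-D3(BJ)/def2-TZVP//B3LYP-D3(BJ)/def2-SVP in the gas phase. In electronic energy in the gas phase, the change from B3LYP-D3(BJ)/def2-SVP to B3LYP-D3(BJ)/def2-TZVP//B3LYP-D3(BJ)/def2-SVP raises the barrier, counted from the separated molecules, by 3.7 kcal/mol. Next comes a barrier that comes to 24.3 kcal/mol in electronic energy above the separated molecules at B3LYP/6-31G(d)//B3LYP-D3(BJ)/def2-SVP in the gas phase, with a reaction energy of 0.2 kcal/mol in electronic energy between the separate, relaxed molecules of the two sides at B3LYP/6-31G(d)//B3LYP-D3(BJ)/def2-SVP in the gas phase. In electronic energy in the gas phase, the change from B3LYP-D3(BJ)/def2-SVP to B3LYP/6-31G(d)//B3LYP-D3(BJ)/def2-SVP raises the barrier, counted from the separated molecules, by 7.6 kcal/mol.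

Two levels then use another functional, each with its own basis set. The first of them yields a barrier that comes to 20.0 kcal/mol in electronic energy above the separated molecules at M06-2X/6-311+G(d,p)//B3LYP-D3(BJ)/def2-SVP in the gas phase, with a reaction energy of -9.1 kcal/mol in electronic energy between the separate, relaxed molecules of the two sides at M06-2X/6-311+G(d,p)//B3LYP-D3(BJ)/def2-SVP in the gas phase. In electronic energy in the gas phase, the change from B3LYP-D3(BJ)/def2-SVP to M06-2X/6-311+G(d,p)//B3LYP-D3(BJ)/def2-SVP raises the barrier, counted from the separated molecules, by 3.3 kcal/mol. The second yields a barrier that comes to 21.6 kcal/mol in electronic energy above the separated molecules at M06-2X/def2-TZVP//B3LYP-D3(BJ)/def2-SVP in the gas phase, with a reaction energy of -7.8 kcal/mol in electronic energy between the separate, relaxed molecules of the two sides at M06-2X/def2-TZVP//B3LYP-D3(BJ)/def2-SVP in the gas phase. In electronic energy in the gas phase, the change from B3LYP-D3(BJ)/def2-SVP to M06-2X/def2-TZVP//B3LYP-D3(BJ)/def2-SVP raises the barrier, counted from the separated molecules, by 4.9 kcal/mol.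

One further functional remains. For it the calculation has a barrier that comes to 16.3 kcal/mol in electronic energy above the separated molecules at PBE0-D3(BJ)/def2-TZVP//B3LYP-D3(BJ)/def2-SVP in the gas phase, with a reaction energy of -11.1 kcal/mol in electronic energy between the separate, relaxed molecules of the two sides at PBE0-D3(BJ)/def2-TZVP//B3LYP-D3(BJ)/def2-SVP in the gas phase. In electronic energy in the gas phase, the change from B3LYP-D3(BJ)/def2-SVP to PBE0-D3(BJ)/def2-TZVP//B3LYP-D3(BJ)/def2-SVP moves the barrier, counted from the separated molecules, by 0.4 kcal/mol: the two values count as about the same.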